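Start with the groups around the reacting atoms in `C[C:5]#[N+:9][S-:2].CO[C@H](C)[CH:7]=[O:3]>>CO[C@H](C)[C@@H:7]1[C:5](C)=[N:9][S:2][O:3]1`. C5 carries a methyl group and is joined by a triple bond to N9, and N9 holds S2 at the end of the chain. C7 is an aldehyde carbon: it carries a hydrogen, has a double bond to O3, and stands next to a stereocentre bearing a methoxy group and a methyl group. The step drawn here, read from left to right, is a 1,3-dipolar cycloaddition of a nitrile sulfide to a carbonyl group. This way round is computed here as a rival to the other one; whether partners of these two kinds take it in an experiment is not said here. Partner A is `C[C:5]#[N+:9][S-:2]`, which bears S2, C5 and N9, and partner B is `CO[C@H](C)[CH:7]=[O:3]`, which bears O3 and C7.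

What has to change? Two bonds form, C5-C7 and S2-O3. C7-O3 drops to a single bond, and C5-N9 is drawn triple on the left and double on the right. The product holds a five-membered ring. So ask yourself: how far have the new bonds come at the transition state, which way do the electrons go, and what does it cost to bend each partner into shape?

Take the geometry. The saddle point has lengths of 1.98 Å for C5-C7 and 2.46 Å for S2-O3 at the transition state. For comparison, the ring has C5-C7 measuring 1.54 Å at the product end of the path and S2-O3 measuring 1.73 Å. Bond orders are Wiberg bond orders in the IAO basis and charges are IAO charges, at B3LYP-D3(BJ)/def2-SVP. How far has each bond come? The calculation finds a C5-C7 bond order of 0.44 at the transition state and an S2-O3 bond order of 0.27. In the calculation, C5-C7 has covered 46% of the way to its product bond order, and S2-O3 has covered 33% of the way to its product bond order. And the two bonds already present? You read a C5-N9 bond order of 2.03 and a C7-O3 bond order of 1.53. Where does this point lie between reactant and product? This is an early transition state, and the path has a single stage.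

Now the electrons: which way do they flow? The gap from the HOMO of partner B to the LUMO of partner A at B3LYP-D3(BJ)/def2-SVP, 6.9 eV, is larger than the gap from the HOMO of partner A to the LUMO of partner B at B3LYP-D3(BJ)/def2-SVP, 4.8 eV. S2 has a charge of -0.15 e on S2 at the reactant end of the path, and then a charge of 0.22 e on S2 at the transition state. O3 has a charge of -0.37 e on O3 at the reactant end of the path, and then a charge of -0.45 e on O3 at the transition state.

How high is the climb? What follows is electronic energy at ωB97M-V/def2-TZVP on geometries from B3LYP-D3(BJ)/def2-SVP in the gas phase wherever nothing else is named, with each barrier counted from the complex of the two partners. The climb comes out as a barrier of 23.5 kcal/mol in electronic energy above the complex of the two partners at ωB97M-V/def2-TZVP//B3LYP-D3(BJ)/def2-SVP in the gas phase. What does the bending cost? The electronic distortion energy of partner A at B3LYP-D3(BJ)/def2-SVP in the gas phase, 21.5 kcal/mol, is larger than that of partner B, 12.2 kcal/mol. The 21.5 kcal/mol of electronic energy to distort partner A, the 12.2 kcal/mol of electronic energy to distort partner B and the electronic interaction energy of -22.7 kcal/mol between them add up to the barrier of 11.0 kcal/mol in electronic energy above the separated molecules at B3LYP-D3(BJ)/def2-SVP in the gas phase. And where does the step end? It ends with a reaction energy of -19.9 kcal/mol in electronic energy between the minima at the two ends of the path at ωB97M-V/def2-TZVP//B3LYP-D3(BJ)/def2-SVP in the gas phase.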